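`c1ccc([C:6]#[C:3][CH2:9][O:8][S:7]c2ccccc2)cc1`

The ring in which the bonds change has five atoms: C6, C3, C9, O8 and S7. The step is drawn as `c1ccc([C:6]#[C:3][CH2:9][O:8][S:7]c2ccccc2)cc1>>c1ccc([C:6](=[C:3]=[CH2:9])[S@:7](c2ccccc2)=[O:8])cc1`. The step drawn here, read from left to right, is a [2,3]-sigmatropic rearrangement of a propargylic sulfenate to an allenyl sulfoxide.

The left side is a single open-chain molecule. Its chain runs from the triple bond C6-C3 to the methylene carbon C9, then to O8 and on to S7, with the oxygen bound to both C9 and S7. A phenyl group sits on C6 and another on S7. The right side is again a single molecule, made of the same atoms, with nothing lost or taken up. In it C6, C3 and C9 stand in a row joined by two double bonds, C3 is the central carbon of the allene, and C9 is its methylene end, bearing two hydrogens.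

One bond is new on the product side: C6-S7, which places sulfur on the phenyl-bearing end of the allene. One bond is gone: C9-O8, which leaves O8 bound to S7 alone. C3-C9 rises to a double bond, and O8-S7 rises to a double bond as well. C6-C3, a triple bond in the reactant, is a double bond in the product. In the reactant S7 is drawn with no stereocentre. In the product S7 carries O8, C6 and its phenyl group and is drawn with one defined configuration. No formal charge is drawn on either side.

The level is B3LYP-D3(BJ)/def2-SVP in the gas phase, for geometries and harmonic frequencies too; both reaction energies are taken between the reactant and the product, each at its lowest located minimum, the reactant side's energy being taken off the product side's; the class is one in which one molecule becomes another. The electronic reaction energy of this step, 10.4 kcal/mol, becomes 9.0 kcal/mol with zero-point energy: the correction amounts to -1.4 kcal/mol. With the count of molecules unchanged no vibration is won from free motion or lost to it; each vibration holds zero-point energy even at absolute zero, and the correction comes from how stiff the vibrations are on either side. Across all classes, over 14,077 computed steps in which one molecule becomes another (none larger than 26 non-hydrogen atoms), the median of the corrections is 0.0 kcal/mol and four in five fall between -0.9 kcal/mol and +1.8 kcal/mol; for any such step of a class not counted here the electronic reaction energy stands as the estimate; margin 1.8 kcal/mol. Counting this class alone, 89 steps give a median correction of -1.0 kcal/mol, four in five between -1.2 kcal/mol and -0.4 kcal/mol; this step lies under that range. To estimate the reaction energy with zero-point energy of a further step of this class, take 1.0 kcal/mol off its electronic reaction energy and allow 0.6 kcal/mol (how far that range reaches from its median); both margins are on the correction between the two kinds of energy, neither on the level's own error. This step by the coarser rule: 10.4 kcal/mol unchanged, against 9.0 kcal/mol from the calculation, a gap of 1.4 kcal/mol, inside that rule's margin of 1.8 kcal/mol. With the class's median instead, 10.4 kcal/mol less 1.0 kcal/mol makes 9.4 kcal/mol, 0.4 kcal/mol away from the computed 9.0 kcal/mol, inside the class's margin of 0.6 kcal/mol; the nearer estimate is the class's; since the class's margin is the longer side of the class's range, a step beyond the end nearer the median can still lie inside that margin. Oxidised sulfur needs a larger basis than def2-SVP. With the geometries unchanged, a better level, ωB97M-V/def2-TZVP, gives this step an electronic reaction energy of +1.3 kcal/mol. By experiment this kind of rearrangement runs downhill, even where a calculation makes it uphill: in solution, propargylic sulfenates as a rule turn wholly into the allenyl sulfoxides.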